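Question: how high is the barrier for the addition of `C[C:8](=[O:4])O` to `[CH2:6]=[CH:9]C` that gives `CC1CC(C)(O)O1`, and how does the number depend on the level at which the energy is evaluated?

Answer. Start from the drawn structures. In the acid, C8 carries a methyl group and a hydroxyl group and is doubly bonded to O4. In the alkene, C9 carries a methyl group and one hydrogen, while C6 is the unsubstituted methylene end. The labelled reaction is `C[C:8](O)=[O:4].C[CH:9]=[CH2:6]>>C[C:8]1(O)[O:4][CH:9](C)[CH2:6]1`. Two bonds form: C8-C6 is a new bond between the carbonyl carbon and the methylene end, and O4-C9 is a new bond between the carbonyl oxygen and the methyl-bearing alkene carbon. C9-C6 drops to a single bond, and C8-O4 drops to a single bond. The product is a four-membered cyclic ether that keeps the hydroxyl group and a methyl group on C8. At the saddle point the reacting atoms form a ring of four atoms.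

The saddle point and the minima on both sides were optimised at one level only, and every other level is a single point on those structures. A convention is needed at this point: the level is B3LYP-D3(BJ)/def2-SVP in the gas phase and the energies are given in electronic energy, unless something else is named; a barrier is counted from the separated molecules.

What does going to each of the other two levels do to the barrier? For the level of the same name without the added term, in electronic energy in the gas phase, the change from B3LYP-D3(BJ)/def2-SVP to B3LYP/def2-SVP//B3LYP-D3(BJ)/def2-SVP raises the barrier, counted from the separated molecules, by 5.6 kcal/mol. For the remaining level, in electronic energy in the gas phase, the change from B3LYP-D3(BJ)/def2-SVP to M06-2X/def2-TZVP//B3LYP-D3(BJ)/def2-SVP raises the barrier, counted from the separated molecules, by 3.1 kcal/mol.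

How high, then, is the barrier itself at each level? The geometry's own level yields a barrier of 56.4 kcal/mol in electronic energy above the separated molecules at B3LYP-D3(BJ)/def2-SVP in the gas phase. Next in the same order stands a barrier of 62.0 kcal/mol in electronic energy above the separated molecules at B3LYP/def2-SVP//B3LYP-D3(BJ)/def2-SVP in the gas phase. The remaining single point comes out as a barrier of 59.5 kcal/mol in electronic energy above the separated molecules at M06-2X/def2-TZVP//B3LYP-D3(BJ)/def2-SVP in the gas phase.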